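Two bonds have to be made in `Fc1ccc([N:4]=[N+:1]=[N-:2])cc1.Fc1cc(F)cc([C:8]#[N:3])c1>>Fc1ccc(-[n:4]2[n:1][n:2][n:3][c:8]2-c2cc(F)cc(F)c2)cc1`: N4-C8 and N2-N3. No link between atoms is cut in the drawing, and N1-N2 and C8-N3 remain as ring bonds in the product. As drawn, from left to right, this step is a 1,3-dipolar cycloaddition of an organic azide to a cyano group.

The structures show what each partner brings. In the azide, N4 carries the aryl ring, N1 is the central nitrogen with the formal positive charge, and N2 is the terminal nitrogen with the formal negative charge. That aryl ring has one fluorine, opposite N4. In the nitrile, C8 and N3 make up the cyano group, and C8 carries a ring with two fluorines, each meta to C8. N4 bonds to C8 and N2 bonds to N3, so the chain N4, N1, N2 and the pair N3, C8 close on each other. The product holds a five-membered ring of four nitrogens and one carbon. The two aryl rings stand on neighbouring ring atoms, N4 and C8.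

This path passes through a saddle point, and that one saddle point can be quoted as several numbers, all correct. How high does it lie? How far does the figure move when the same structures are taken to other levels? Where does the path end?

For the energies that come next, unless something else is named, barriers are counted from the separated molecules and given in electronic energy, in the gas phase, at ωB97M-V/def2-TZVP//B3LYP-D3(BJ)/def2-SVP. The calculation places this saddle point at a barrier of 25.4 kcal/mol above the separated molecules, in electronic energy at ωB97M-V/def2-TZVP//B3LYP-D3(BJ)/def2-SVP in the gas phase.

The geometries can now be kept and the level of the energy changed. Level after level on the same structures (the saddle point and the minima on both sides, from B3LYP-D3(BJ)/def2-SVP), the barrier in electronic energy above the separated molecules in the gas phase reads 21.0 kcal/mol at B3LYP-D3(BJ)/def2-SVP, 20.2 kcal/mol at PBE0-D3(BJ)/def2-SVP, 25.0 kcal/mol at ωB97X-D/6-311+G(d,p), 27.8 kcal/mol at ωB97X-D/def2-TZVP and 25.4 kcal/mol at ωB97M-V/def2-TZVP.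

Each of these values can also be set beside the one that belongs to the optimised geometries. The comparison opens as follows: from B3LYP-D3(BJ)/def2-SVP to PBE0-D3(BJ)/def2-SVP//B3LYP-D3(BJ)/def2-SVP the barrier, counted from the separated molecules, moves by 0.8 kcal/mol: the two values count as about the same; both barriers are in electronic energy in the gas phase. Next in the series, from B3LYP-D3(BJ)/def2-SVP to ωB97X-D/6-311+G(d,p)//B3LYP-D3(BJ)/def2-SVP the barrier, counted from the separated molecules, rises by 4.0 kcal/mol; both barriers are in electronic energy in the gas phase. The series closes with the remaining hybrid: from B3LYP-D3(BJ)/def2-SVP to ωB97X-D/def2-TZVP//B3LYP-D3(BJ)/def2-SVP the barrier, counted from the separated molecules, rises by 6.8 kcal/mol; both barriers are in electronic energy in the gas phase.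

What remains is the far end of the path, the ring itself. The step has a reaction energy that comes to -19.7 kcal/mol between the minima at the two ends of the path, in electronic energy at B3LYP-D3(BJ)/def2-SVP in the gas phase. The path shows a reaction energy that comes to -23.7 kcal/mol between the minima at the two ends of the path, in electronic energy at ωB97M-V/def2-TZVP//B3LYP-D3(BJ)/def2-SVP in the gas phase.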